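`C=[C:4](C)[CH2:3][NH:2][CH:9]=O`

Question: what does replacing the hydrogen on C4 by a methyl group do to the barrier of this fragmentation, and what does each transition state show?

Start with the structures. The methyl member is `C=[C:4](C)[CH2:3][NH:2][CH:9]=O`, the hydrogen member `C=[CH:4][CH2:3][NH:2][CH:9]=O`. In each, C4 is a vinylic carbon joined to a terminal methylene group and to C3, C3 is joined to N2, and N2 carries the formyl carbon C9. The products are `[NH:2]=[CH2:3]` and an unsaturated aldehyde, `C=[C:4](C)[CH:9]=O` or `C=[CH:4][CH:9]=O`. To get there, C4-C9 forms, C3-C4 breaks and N2-C9 breaks, and the reacting atoms form a ring of four atoms at the transition state. The varied group sits directly on C4, an atom that takes on one bond and gives up another.

The forecaster reasoned that C4 would be short of electrons while it is passed from C3 to C9. It reasoned that a methyl group there would donate electron density and would also stabilise the alkene of the forming aldehyde. The forecaster thought the added bulk near the approaching formyl carbon would count against this, but it expected the electronic effect to prevail. The methyl member was therefore expected to react with a somewhat lower barrier.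

For the energies, barriers are counted from the minimum at the reactant end of the path; unless something else is named they are given in electronic energy, in the gas phase, at ωB97M-V/def2-TZVP//B3LYP-D3(BJ)/def2-SVP. On the ranking of the two members, the blind forecast that the methyl member would have the lower barrier does not hold: the barrier in electronic energy above the minimum at the reactant end of the path at ωB97M-V/def2-TZVP//B3LYP-D3(BJ)/def2-SVP in the gas phase for the hydrogen member, 95.9 kcal/mol, is lower than that for the methyl member, 98.3 kcal/mol. The blind forecast of 1.5 kcal/mol for the gap by which the methyl member would lie below the other, both barriers taken in electronic energy above the minimum at the reactant end of the path at ωB97M-V/def2-TZVP//B3LYP-D3(BJ)/def2-SVP in the gas phase, came out 3.9 kcal/mol too large. Stated from one member to the other, the barrier in electronic energy above the minimum at the reactant end of the path at ωB97M-V/def2-TZVP//B3LYP-D3(BJ)/def2-SVP in the gas phase of the methyl member lies 2.4 kcal/mol above that of the hydrogen member.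

Now the transition states; by bond order is meant the Wiberg bond order in the IAO basis, by charge the IAO charge, at B3LYP-D3(BJ)/def2-SVP. The group stands on C4. The bond to ask about next is the new one to C9: the share of its change in bond order that C9-C4 has made at the transition state of the hydrogen member, 60%, and the share of its change in bond order that C4-C9 has made at the transition state of the methyl member, 56%, are about the same. For the breaking bond at the same carbon, C3-C4 stands at 63% of its change in bond order at the transition state of the methyl member, and C3-C4 stands at 58% of its change in bond order at the transition state of the hydrogen member. For the bond that releases the formyl carbon, the share of its change in bond order that N2-C9 has made at the transition state of the hydrogen member, 48%, and that at the transition state of the methyl member, 43%, are about the same. Within the methyl member, C3-C4 is further along than N2-C9 at the transition state of the methyl member. As to position along the path, the transition state is central in both members.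

The charges on the ring atoms come next. At the substituted carbon, the charge on C4 at the transition state of the hydrogen member, -0.22 e, is more negative than that at the transition state of the methyl member, -0.05 e. Both charges are negative, so by this measure the forecast that C4 would be short of electrons does not hold. At nitrogen, the charge on N2 at the transition state of the hydrogen member, -0.41 e, is more negative than that at the transition state of the methyl member, -0.37 e. At the formyl carbon, the charge on C9 at the transition state of the hydrogen member, 0.28 e, and that at the transition state of the methyl member, 0.27 e, are about the same, and at the methylene carbon, the charge on C3 at the transition state of the hydrogen member, -0.03 e, and that at the transition state of the methyl member, -0.03 e, are about the same.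

Finally, where the step ends: the reaction energy in electronic energy between the minima at the two ends of the path at ωB97M-V/def2-TZVP//B3LYP-D3(BJ)/def2-SVP in the gas phase for the hydrogen member, 32.8 kcal/mol, and that for the methyl member, 32.9 kcal/mol, are about the same.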